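Three bonds are at stake in `C[C:1]1=[C:5](c2ccoc2)[CH2:6]C[CH2:3]1>>C[C:1]1=[CH:3]C[CH:6]=[C:5]1c1ccoc1.[H][H]`: H6-H3 has to form, while H6-C6 and C3-H3 have to break. The step drawn here, read from left to right, is a loss of dihydrogen from a five-membered ring (a 1,4-elimination across the ring). The ring of the reactant, `C[C:1]1=[C:5](c2ccoc2)[CH2:6]C[CH2:3]1`, holds five carbon atoms, with the methyl group on C1 and the furan ring on C5. H6 and H3 leave as dihydrogen, `[H][H]`, and the ring remains as `C[C:1]1=[CH:3]C[CH:6]=[C:5]1c1ccoc1`. As drawn, C5-C1 drops to a single bond, C6-C5 rises to a double bond and C1-C3 rises to a double bond.

The drawing fixes all of this and leaves every energy open. How high does the saddle point stand above the reactant? Is one figure enough to call it the barrier? Does that height change with the method behind the energy? Does a surrounding medium move it? And where does the step end?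

A height needs its terms fixed. Here the level is ωB97M-V/def2-TZVP//B3LYP-D3(BJ)/def2-SVP in the gas phase, energies are told in electronic energy and a barrier is measured from the reactant at its lowest located minimum, save where something else is named. On those terms the step has a barrier that comes to 64.6 kcal/mol in electronic energy above the reactant at its lowest located minimum at ωB97M-V/def2-TZVP//B3LYP-D3(BJ)/def2-SVP in the gas phase.

The next test keeps the structures and swaps the method for the energy, and here one set of structures, the saddle point and the minima on both sides as optimised at B3LYP-D3(BJ)/def2-SVP, gives a barrier in electronic energy above the reactant at its lowest located minimum in the gas phase of 60.8 kcal/mol at B3LYP-D3(BJ)/def2-SVP, 63.6 kcal/mol at B3LYP-D3(BJ)/6-31G(d), 65.6 kcal/mol at M06-2X/def2-TZVP, 66.7 kcal/mol at ωB97X-D/def2-SVP and 64.6 kcal/mol at ωB97M-V/def2-TZVP. Each alternative needs its own check against the level that made the structures. Going from B3LYP-D3(BJ)/def2-SVP to B3LYP-D3(BJ)/6-31G(d)//B3LYP-D3(BJ)/def2-SVP, in electronic energy in the gas phase, raises the barrier, counted from the reactant at its lowest located minimum, by 2.8 kcal/mol. Next, going from B3LYP-D3(BJ)/def2-SVP to M06-2X/def2-TZVP//B3LYP-D3(BJ)/def2-SVP, in electronic energy in the gas phase, raises the barrier, counted from the reactant at its lowest located minimum, by 4.8 kcal/mol. The third check is this one: going from B3LYP-D3(BJ)/def2-SVP to ωB97X-D/def2-SVP//B3LYP-D3(BJ)/def2-SVP, in electronic energy in the gas phase, raises the barrier, counted from the reactant at its lowest located minimum, by 5.9 kcal/mol.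

Does a surrounding continuum move the number? Take one solvent under two models. Going from the gas phase to a conductor-like polarizable continuum model of acetonitrile at B3LYP-D3(BJ)/def2-SVP, in electronic energy, moves the barrier, counted from the reactant at its lowest located minimum, by 0.8 kcal/mol: the two values count as about the same. Going from the gas phase to the SMD (solvation model based on density) continuum model of acetonitrile at B3LYP-D3(BJ)/def2-SVP, in electronic energy, moves the barrier, counted from the reactant at its lowest located minimum, by 0.5 kcal/mol: the two values count as about the same. A second solvent under the same two models comes next. Going from the gas phase to a conductor-like polarizable continuum model of toluene at B3LYP-D3(BJ)/def2-SVP, in electronic energy, moves the barrier, counted from the reactant at its lowest located minimum, by 0.4 kcal/mol: the two values count as about the same. Going from the gas phase to the SMD (solvation model based on density) continuum model of toluene at B3LYP-D3(BJ)/def2-SVP, in electronic energy, moves the barrier, counted from the reactant at its lowest located minimum, by 0.1 kcal/mol: the two values count as about the same.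

What remains to be known is where the path ends. The step has a reaction energy that comes to 31.5 kcal/mol in electronic energy between the minima at the two ends of the path at B3LYP-D3(BJ)/def2-SVP in the gas phase. It also has a reaction energy that comes to 31.6 kcal/mol in electronic energy between the minima at the two ends of the path at ωB97M-V/def2-TZVP//B3LYP-D3(BJ)/def2-SVP in the gas phase.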